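Groups at the reacting atoms, read straight off the drawing: `CC[N+:1](=[CH2:4])[O-:8].Clc1cccc([C:2]#[N:5])c1>>CC[N:1]1[CH2:4][N:5]=[C:2](c2cccc(Cl)c2)[O:8]1`. The step drawn here, read from left to right, is a 1,3-dipolar cycloaddition of a nitrone to a nitrile.

Nitrone side: N1 carries an ethyl group and O8, and a double bond joins it to C4. C4 is a plain methylene end, with two hydrogens and no other substituent. Formal charges as drawn: plus on N1, minus on O8.

Nitrile side: C2 is the cyano carbon, triple-bonded to N5 and attached directly to a benzene ring. N5 is the terminal atom and carries no substituent. The ring has a chlorine meta to the cyano group, with one ring carbon between the carbon bearing chlorine and the carbon bearing C2. Neither the ring nor the chlorine takes part in the bond changes as drawn, and the ethyl group stays where it is.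

Two new bonds are needed. C4-N5 forms, linking the methylene end of the nitrone to the nitrile nitrogen. O8-C2 forms, linking the nitrone oxygen to the cyano carbon. C4-N1 drops to a single bond. N5-C2 is drawn triple on the left and double on the right.

At the saddle point, the reacting atoms N1, C4, N5, C2 and O8 form a ring of five atoms.

The product is `CC[N:1]1[CH2:4][N:5]=[C:2](c2cccc(Cl)c2)[O:8]1`, a neutral five-membered ring. C4 is now a methylene between N1 and N5, C2 bears the chlorophenyl group, and N1 keeps its ethyl group with no formal charge.

On geometries from B3LYP-D3(BJ)/def2-SVP throughout: electronic energies in the gas phase, with barriers from the separated molecules. From B3LYP/def2-SVP to B3LYP-D3(BJ)/def2-SVP this step's barrier goes from 14.2 kcal/mol to 7.4 kcal/mol: by -6.8 kcal/mol. In its class, 49 steps computed alike, the same change comes to -6.4 kcal/mol in the median and to between -7.1 kcal/mol and -5.6 kcal/mol in eight of ten: this step lies inside that span. For a next step of this class computed alike: add the class's median to the barrier at B3LYP/def2-SVP and allow for 0.8 kcal/mol: in eight of ten or more of these steps the sum lay that near the barrier at B3LYP-D3(BJ)/def2-SVP. On this step itself 14.2 kcal/mol with the median added gives 7.8 kcal/mol, 0.4 kcal/mol from the 7.4 kcal/mol at B3LYP-D3(BJ)/def2-SVP: within that allowance; with nothing added the two barriers lie 6.8 kcal/mol apart; this step is itself among the 49 steps counted.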